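`COC(=O)[C:8](C)=[C:2]=O.C1C[CH:3]=[CH:4]1`

The bonds to name are C8-C3, C2-C4, C8-C2 and C4-C3, and all four stand in this reaction: `COC(=O)[C:8](C)=[C:2]=O.C1C[CH:3]=[CH:4]1>>COC(=O)[C@:8]1(C)[C:2](=O)[C@H:4]2CC[C@@H:3]12`. As drawn, from left to right, this step is a [2+2] cycloaddition of a ketene with an alkene to a cyclobutanone. One molecule is the ketene `COC(=O)[C:8](C)=[C:2]=O`. Its C2 is the central carbon of the cumulated unit: it carries a double bond to oxygen and a double bond to C8, and it bears no further substituent. C8, at the other end of that carbon-carbon double bond, bears a methyl group and an ester group, with the carbonyl carbon of the methyl ester bonded directly to C8. Neither C2 nor C8 bears hydrogen. The other molecule is the alkene `[CH:3]1=[CH:4]CC1`, cyclobutene: a four-membered ring of carbon atoms in which C3 and C4 are joined by the double bond, each bearing one hydrogen, while the remaining two ring atoms are methylene groups bonded to each other. As drawn, nothing distinguishes C3 from C4 in the free alkene; the labels tell them apart by the ketene carbon that each receives. Two bonds form, and each joins the two molecules: C8-C3 links C8 to one alkene carbon, and C2-C4 links the central ketene carbon to the other. C8-C2 drops to a single bond, and C4-C3 drops to a single bond. The carbon-oxygen double bond at C2 and the ester group remain as drawn, and the product holds every atom of both molecules. The product `COC(=O)[C@:8]1(C)[C:2](=O)[C@H:4]2CC[C@H:3]21` has one new four-membered ring, made up of C8, C2, C4 and C3, with its carbonyl group at C2; this ring shares the C4-C3 bond with the ring of the former alkene. C8 now bears the methyl group, the ester group, C2 and C3, while C3 and C4 each retain one hydrogen, and all three atoms are drawn as stereocentres. In this class two molecules meet at the saddle point; level, geometries and harmonic frequencies: B3LYP-D3(BJ)/def2-SVP; ideal gases, 298.15 K, 1 atm each; barriers count from the separated molecules. Added here are the changes in zero-point energy and thermal enthalpy and the entropy term, which is minus the temperature times the change in entropy. A correction of +15.4 kcal/mol leads from 14.2 kcal/mol in electronic energy to 29.6 kcal/mol in free energy. Two molecules become one unit at the saddle point, so free motion turns into vibration: the entropy term alone comes to +15.1 kcal/mol. 86 reactions of the class are counted: their median correction is +14.1 kcal/mol, and four of five run from +12.9 kcal/mol to +14.9 kcal/mol; here it lies over that range. Adding 14.1 kcal/mol to the electronic barrier of each of these reactions gave the one in free energy to within 1.2 kcal/mol in at least four cases in five: the margin to keep. Here: 14.2 kcal/mol plus 14.1 kcal/mol makes 28.3 kcal/mol, against 29.6 kcal/mol computed: 1.3 kcal/mol apart, outside the margin.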